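Student: In `Clc1cccc(C2=CC=CCC2)c1`, how does the hydrogen get from one side of the ring to the other, and how high is the climb?

Tutor: Start with the drawing, `Clc1cccc([C:9]2=[CH:8][CH:4]=[CH:3]C[CH2:2]2)c1>>Clc1cccc([C:9]2=[CH:2]C[CH2:3][CH:4]=[CH:8]2)c1`. The ring that reacts is six-membered and carries a chlorophenyl group on C9. C9 is drawn with a double bond to C8, C8 is joined to C4, and C4 is drawn with a double bond to C3. On the other side of C9 sits the saturated carbon C2, which bears H2. One further methylene group links C2 and C3 and closes the ring. In the product `Clc1cccc([C:9]2=[CH:2]C[CH2:3][CH:4]=[CH:8]2)c1` the former H2 stands on C3. So H2-C2 breaks and H2-C3 forms. Along with that, C2-C9 rises to a double bond and C9-C8 drops to a single bond. Likewise C8-C4 rises to a double bond and C4-C3 drops to a single bond. The aryl group stays on C9 throughout.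

What would one expect from the structures alone? The forecaster reasoned that the ring keeps the two carbons close, so that the cost of the shift should lie mainly in loosening the bond to hydrogen and in rearranging the double bonds. It reasoned that the aryl group is conjugated with the diene on both sides of the reaction, and it expected the barrier to stay near that of the unsubstituted ring. The forecaster argued that H2 passes between two carbons of like kind, so that the breaking and the forming should advance side by side. It expected the hydrogen to stand about midway at the saddle point, with the saddle point in the middle of the path. The forecaster thought that the double bonds would rearrange smoothly along with the hydrogen, so that the path should have a single stage.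

Now walk along the computed path. Two conventions come in here: barriers are counted from the minimum at the reactant end of the path; unless something else is named they are given in electronic energy, in the gas phase, at B3LYP-D3(BJ)/def2-SVP, and by bond order is meant the Wiberg bond order in the IAO basis.

Look at the hydrogen on the way from C2, and ask how long its two contacts are. 21% into the stretch of the path in which the bonds change, the electronic energy at B3LYP-D3(BJ)/def2-SVP in the gas phase stands at 28.2 kcal/mol above the minimum at the reactant end of the path; H2-C3 is 1.82 Å long (bond order 0.10), H2-C2 is 1.19 Å long (0.79).

The next thing to ask about is the top of the path. The calculation finds a 43.4 kcal/mol barrier in electronic energy above the minimum at the reactant end of the path at B3LYP-D3(BJ)/def2-SVP in the gas phase. Beside it stands a 44.2 kcal/mol barrier in electronic energy above the minimum at the reactant end of the path at ωB97M-V/def2-TZVP//B3LYP-D3(BJ)/def2-SVP in the gas phase. On the height, then: the blind forecast of 34.0 kcal/mol for the barrier in electronic energy above the minimum at the reactant end of the path at B3LYP-D3(BJ)/def2-SVP in the gas phase came out 9.4 kcal/mol too low.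

Where does that top lie? The blind forecast that the transition state would be central holds: judged by how far the bond changes have come, the transition state is central.

As for the sequence of the two bonds to hydrogen, the forecast that the two bonds would change together along the path holds: along the path H2-C2 and H2-C3 change together. Regarding the shape of the path as a whole, the forecast that the path would run in one stage holds: along the path the bonds change in one stage.

Finally, go to the product side and look at the same two distances again, now with H2 close to C3. 93% into the stretch of the path in which the bonds change, the electronic energy at B3LYP-D3(BJ)/def2-SVP in the gas phase stands at 21.1 kcal/mol above the minimum at the reactant end of the path; H2-C3 is 1.13 Å long (bond order 0.86), H2-C2 is 2.00 Å long (0.05).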